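The bonds to make and break stand in this drawing, `[c:3]1([Cl:2])c(cc(cn1)N1[C@H]2C[C@@H](C1)NC2)OC.[c:4]1([O-:6])ccc(F)cc1>>c1[c:4]([O:6][c:3]2c(OC)cc(cn2)N2[C@@H]3CN[C@@H](C3)C2)ccc(c1)F.[Cl-:2]`: C3-O6 forms and C3-Cl2 breaks. As drawn, the step is an attack of an anion on a halogen-bearing aromatic carbon. In the substrate, C3 carries the chlorine and belongs to a six-membered aromatic ring with one nitrogen. C3 is bonded to that ring nitrogen and to the ring carbon that bears the methoxy group. The 4-fluorophenoxide brings O6, which is bonded to C4 and carries the formal negative charge. On the product side that charge sits on the chloride, and O6 links the two aromatic rings.

As a chemist I want one figure for the climb between these two sides. How high is the saddle point? Does it have one number or several? In which kind of energy is it read, and from which zero?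

For the plain figure, energies are gas-phase electronic energy, measured from the separated molecules, where nothing else is named. Energies and structures were computed with a neural network potential, OrbMol v2. The step comes with a 9.7 kcal/mol barrier, in electronic energy, above the isolated molecules. The path began from one starting conformer.

Bare electronic energy is one kind of energy, and the calculation carries free energy as well. The treatment of low modes after Grimme gives each vibration an entropy between that of a harmonic oscillator and that of a free rotor, closer to the rotor the softer the vibration, while zero-point energy and enthalpy stay harmonic. Free energy gives a 23.7 kcal/mol barrier, in free energy (1 atm, 298 K, Grimme's treatment of low modes), above the separate molecules. Set beside the plain figure, on the scale of free energy, the barrier from the separated molecules lies 14.0 kcal/mol above its value in electronic energy.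

From where is the barrier counted? Two partners offer two zeros, and the question is how far apart those lie. Counting from the two partners' complex instead of the separate molecules adds 24.0 kcal/mol to the electronic barrier. The saddle point carries a 33.7 kcal/mol barrier, in electronic energy, above the complex of both partners. Free energy gives a 33.5 kcal/mol barrier, in free energy, above the partners' complex.

And the products? The step has a reaction energy of -18.8 kcal/mol, in electronic energy, from one end of the path to the other, with the products together as one complex (a count from the complex of the reactants, not from the isolated molecules). The potential was built to copy ωB97M-V/def2-TZVPD. To match DFT on like steps, the energy of the saddle point was lowered by three tenths of a kcal/mol.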